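`CC/[CH:5]=[N+:6](/C)[CH2-:9].C[CH:7]=[CH2:2]`

Which single quantity moves along with the barrier when we change nothing but the group on C5?

Let us put one member on the board and work from there. Here is the ethyl member as drawn: `CC/[CH:5]=[N+:6](/C)[CH2-:9].C[CH:7]=[CH2:2]>>CC[C@@H:5]1[N:6](C)[CH2:9][C@@H:7](C)[CH2:2]1`. The dipole is a chain of three heavy atoms, C5, N6 and C9, with N6 in the middle. N6 is drawn with a plus sign, C9 with a minus sign, and N6 also bears a methyl group. The partner is the alkene `[CH2:2]=[CH:7]C`, with a methyl group on C7 and a bare methylene end at C2.

Now we connect the ends. Two bonds form, C5-C2 and C9-C7, and the product `CC[C@H:5]1[CH2:2][C@H:7](C)[CH2:9][N:6]1C` holds a ring of five atoms: C5, N6, C9, C7 and C2. In the ethyl member C5-N6 drops to a single bond, and C2-C7 drops to a single bond as well. The carbon that bears the ethyl group takes up the methylene end of the alkene, and C9 takes up the carbon that bears the methyl group.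

Every member shares this frame: the same alkene, the same two new bonds, the same methyl group on N6, the same two hydrogens on C9. What changes is one group, and it sits directly on C5, a reacting atom and one end of the new bond C5-C2.

Let us write the other dipoles underneath. The acetyl member has `C/[N+:6]([CH2-:9])=[CH:5]/[C:1](C)=O`, where C1, a carbonyl carbon, is bonded to C5. Its carbonyl group stays as drawn in the product `C[C:1](=O)[C@H:5]1[CH2:2][C@H:7](C)[CH2:9][N:6]1C`. The 4-fluorophenyl member has `[CH2-:9]/[N+:6](C)=[CH:5]\c1ccc(F)cc1`, with a ring of six carbons attached to C5 and a fluorine on the ring carbon opposite the point of attachment. The methyl member has `[CH2-:9]/[N+:6](C)=[CH:5]\C`, one carbon short of the ethyl group. The hydrogen member has `[CH2:5]=[N+:6]([CH2-:9])C`, and there C5 is a plain methylene end, with two hydrogens like C9.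

As drawn, these fall into three sets. Ethyl and methyl place a saturated carbon on C5. Acetyl and 4-fluorophenyl place an unsaturated carbon there, in one case doubly bonded to oxygen, in the other part of a ring. Hydrogen places no carbon on C5 at all.

Two questions stay open on the board. How high is each climb, and what changes with it? We take one quantity at a time, and before any energy goes up we fix what the energies mean. The setting, unless another is named: electronic energy, ωB97M-V/def2-TZVP//B3LYP-D3(BJ)/def2-SVP, the gas phase, with a barrier measured from the separated molecules. Each member's transition state is the endo one; the exo paths are not compared here.

How high, then? The calculation lays the five side by side, in rising order of the barrier in electronic energy above the separated molecules at ωB97M-V/def2-TZVP//B3LYP-D3(BJ)/def2-SVP in the gas phase: the hydrogen member, 1.0 kcal/mol; the 4-fluorophenyl member, 3.2 kcal/mol, and the ethyl member, 3.3 kcal/mol, and the methyl member, 3.4 kcal/mol, about the same; the acetyl member, 7.4 kcal/mol. Across the series we write down a range of 6.4 kcal/mol between the lowest and the highest value of the barrier in electronic energy above the separated molecules at ωB97M-V/def2-TZVP//B3LYP-D3(BJ)/def2-SVP in the gas phase in the series. Beside it goes a range of 5.6 kcal/mol between the lowest and the highest value of the barrier in electronic energy above the separated molecules at B3LYP-D3(BJ)/def2-SVP in the gas phase in the series.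

We begin with the whole reaction, from the two molecules to the ring. In rising order of the reaction energy in electronic energy between the separate, relaxed molecules of the two sides at ωB97M-V/def2-TZVP//B3LYP-D3(BJ)/def2-SVP in the gas phase: the hydrogen member, -73.4 kcal/mol; the 4-fluorophenyl member, -72.1 kcal/mol, and the ethyl member, -71.2 kcal/mol, and the methyl member, -71.1 kcal/mol, about the same; the acetyl member, -56.8 kcal/mol.

Does the reaction energy go along with the barrier here?

Among the five members, in every pair that differs in both, the lower barrier in electronic energy above the separated molecules at ωB97M-V/def2-TZVP//B3LYP-D3(BJ)/def2-SVP in the gas phase goes with the lower reaction energy between the separate, relaxed molecules of the two sides.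

Next we turn to the atoms that carry the new bonds. By bond order is meant the Wiberg bond order in the IAO basis, by charge the IAO charge, at B3LYP-D3(BJ)/def2-SVP.

How far have the two new bonds come at the saddle point? In the calculation, the transition state is early in all five members. Member by member, the two forming bonds have made 23% of their change in bond order on average at the transition state of the hydrogen member, and the two forming bonds have made 24% of their change in bond order on average at the transition state of the ethyl member. For the next two, the two forming bonds have made 26% of their change in bond order on average at the transition state of the methyl member, and the two forming bonds have made 27% of their change in bond order on average at the transition state of the 4-fluorophenyl member. The remaining entry on the board is that the two forming bonds have made 30% of their change in bond order on average at the transition state of the acetyl member.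

How evenly do the two change? In rising order of the synchronicity at the transition state: the acetyl member, 0.81; the 4-fluorophenyl member, 0.93; the hydrogen member, 0.99, and the ethyl member, 1.00, and the methyl member, 1.00, about the same. Which of C5-C2 and C9-C7 has come further? We answer that member by member: at the transition state of the hydrogen member, C9-C7 and C5-C2 are about equally far along, and at the transition state of the ethyl member, C5-C2 and C9-C7 are about equally far along. Likewise, at the transition state of the methyl member, C9-C7 and C5-C2 are about equally far along, and at the transition state of the 4-fluorophenyl member, C9-C7 and C5-C2 are about equally far along.

What remains is where the electrons sit at the saddle point. On the alkene, the calculation has a charge of -0.33 e on C2 at the transition state of the hydrogen member and a charge of -0.15 e on C7. For the acetyl dipole, the same two atoms carry a charge of -0.30 e on C2 at the transition state of the acetyl member and a charge of -0.14 e on C7.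

Now the dipole itself, starting from the atom that bears the group. In rising order of the charge on C5 at the transition state: the hydrogen member, -0.30 e; the acetyl member, -0.18 e; the 4-fluorophenyl member, -0.13 e, and the ethyl member, -0.13 e, and the methyl member, -0.12 e, about the same.

Does the charge on C5 go along with the barrier?

Among the five members, in four of the seven pairs that differ in both, the lower barrier in electronic energy above the separated molecules at ωB97M-V/def2-TZVP//B3LYP-D3(BJ)/def2-SVP in the gas phase goes with the more negative charge on C5 at the transition state, in the other three with the less negative: the two do not go one way together.

Then we move to C9, the methylene end of the dipole, two bonds away from the group. In rising order of the charge on C9 at the transition state: the ethyl member, -0.31 e, and the methyl member, -0.31 e, and the hydrogen member, -0.30 e, about the same; the 4-fluorophenyl member, -0.26 e; the acetyl member, -0.20 e.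

Does the charge on C9 go along with the barrier?

Among the five members, in every pair that differs in both, the lower barrier in electronic energy above the separated molecules at ωB97M-V/def2-TZVP//B3LYP-D3(BJ)/def2-SVP in the gas phase goes with the more negative charge on C9 at the transition state; in two further pairs the barrier differs though that charge does not.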